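We begin with the ring of five atoms in which the bonds change, and we put the step on the board as drawn: `COC(=O)[N:3]=[N+:9]=[N-:2].COC[C:4]1=[CH:5]CCC1>>COC[C@@:4]12CCC[C@@H:5]1[N:2]=[N:9][N:3]2C(=O)OC`.

The step drawn here, read from left to right, is a 1,3-dipolar cycloaddition of an azide to an alkene.

Let us read the left side slowly. In the azide the chain runs N3, N9, N2, with a formal positive charge on N9 and a formal negative charge on N2. N3 carries the methoxycarbonyl group. The other molecule is a cyclopentene. Its alkene carbons are C4 and C5: C4 carries a methoxymethyl group, and C5 carries one hydrogen.

Now the right side. N3 is bonded to C4 and N2 is bonded to C5, so a new ring closes through N3, N9, N2, C5 and C4. That ring shares the C4-C5 bond with the old carbocycle, which gives a fused bicycle. Two bonds form, N3-C4 and N2-C5. N3-N9 drops to a single bond. C4-C5 drops to a single bond. N9 and N2 stand joined by a double bond in the drawing of the product, and the formal charges are gone. The methoxycarbonyl group stays on N3, and the methoxymethyl group stays on C4.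

We have a ring of atoms and two new bonds to follow, and the path between the two sides is what we want to read. Before we go on, unless something else is named, an energy here is an electronic energy at B3LYP-D3(BJ)/def2-SVP in the gas phase and a barrier is counted from the complex of the two partners. The bond orders are of Wiberg's kind, in the IAO basis and the charges are IAO charges.

Let us keep our eyes on two pairs of atoms, N3 with C4 and N2 with C5. 3% into the stretch of the path in which the bonds change, the electronic energy at B3LYP-D3(BJ)/def2-SVP in the gas phase stands at 11.3 kcal/mol above the complex of the two partners; N3-C4 is 2.52 Å long (bond order 0.05), N2-C5 is 2.63 Å long (0.06).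

Where does the transition state lie? The transition state lies at 39% of the stretch of the path in which the bonds change.

How high does it stand? The calculation gives a 17.0 kcal/mol barrier above the complex of the two partners, in electronic energy at B3LYP-D3(BJ)/def2-SVP in the gas phase. Beside it stands a 21.9 kcal/mol barrier above the complex of the two partners, in electronic energy at ωB97M-V/def2-TZVP//B3LYP-D3(BJ)/def2-SVP in the gas phase.

Is this transition state early or late? Early or late is judged here by the bond orders: on average the two forming bonds have come 30% of their way at the transition state (early under 40%, late over 60%), which makes it early; the place on the way, in per cent of the stretch, is a second measure.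

We come back to the pairs N3 with C4 and N2 with C5. 73% into the stretch of the path in which the bonds change, the electronic energy at B3LYP-D3(BJ)/def2-SVP in the gas phase stands at 4.6 kcal/mol above the complex of the two partners; N3-C4 is 1.94 Å long (bond order 0.61), N2-C5 is 1.70 Å long (0.80).

The point at 73% of that stretch is not the path's end: its energy stands 30.6 kcal/mol above the minimum at the product end of the path. The step carries a reaction energy of -26.0 kcal/mol between the minima at the two ends of the path, in electronic energy at B3LYP-D3(BJ)/def2-SVP in the gas phase.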